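How far along its path does the saddle point of this step lie, and does this step go with the others of its class?

Begin with the bonds that have to be made and broken in `C[SiH:9](C)[C:7](C1CC1)=[O:4]>>C[SiH:9](C)[O:4][C:7]C1CC1`: Si9-O4 forms and Si9-C7 breaks. The step drawn here, read from left to right, is a 1,2-shift of silicon from carbon to oxygen in an acylsilane. Let us go through the drawn structures slowly, atom by atom, and see what those two bond changes do at each centre.

The reactant is `C[SiH:9](C)[C:7](=[O:4])C1CC1`. Si9 carries two methyl groups and one hydrogen, and its fourth bond goes to C7. C7 is a carbonyl carbon: it holds O4 by a double bond, and its remaining single bonds go to Si9 and to a cyclopropyl group. The silicon therefore stands directly on the carbonyl carbon, and O4 is bonded to C7 alone.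

The cyclopropyl group is a three-membered carbon ring, and it stands unchanged on both sides of the arrow.

The product is `C[SiH:9](C)[O:4][C:7]C1CC1`. Si9 keeps both methyl groups and its hydrogen, and its fourth bond now goes to O4. O4 now holds two single bonds, one to Si9 and one to C7. C7-O4 drops to a single bond. C7 keeps the cyclopropyl group, and that group and O4 are its two partners: it is drawn as a divalent carbon bearing one ring substituent and one silyloxy group.

Now count the drawn bonds at each reacting atom. Si9 has four on both sides of the arrow. O4 has two on both sides, a double bond in the reactant and two single bonds in the product. C7 goes from four to two. The silicon moves with its two methyl groups and its hydrogen as one unit, between two atoms that are neighbours on both sides of the arrow. The methyl groups, the silicon's hydrogen and the ring keep all their bonds as drawn.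

The step therefore happens at three labelled atoms, Si9, C7 and O4. What remains to ask is how far Si9-O4 and Si9-C7 have come at the top of the path.

A bond's progress is the share made of its change in Wiberg bond order from end to end of the path; the energies, electronic, in the gas phase, at B3LYP-D3(BJ)/def2-SVP, count from the minimum at the reactant end of the path. The step has a barrier of 34.7 kcal/mol and a reaction energy of +28.4 kcal/mol. The saddle point has Si9-O4 at 1.86 Å (bond order 0.42) and Si9-C7 at 2.04 Å (bond order 0.51). At the saddle point the two forming and breaking bonds have come 50% of their way on the mean; its class, 56 steps computed alike, has a median of 53%, with eight of ten from 50% to 61%: this step lies at the lower edge of that span, within a point of its end. Of these steps the half with a reaction energy of +31.7 kcal/mol or under has its saddle points at a median of 51%, the other half at 57%: in this class the bonds have come less far at the saddle points of the less uphill steps; this step is of the less uphill half. Its class beside two others computed alike, in the order of their median reaction energies; each gives that median and the median of how far the bonds have come at the saddle points: a [4+2] cycloaddition of an alpha-oxoketene with an alkyne to a 4H-pyran-4-one, 292 steps: -58.4 kcal/mol, 24%; a ring closure of an alpha-diazoimine to a 1,2,3-triazole, 88 steps: -20.4 kcal/mol, 20%; this step's class, 56 steps: +31.7 kcal/mol, 53%. On a next step of this step's class allow for 8 points to either side of the class's median: eight of ten or more of its steps lie within that; less far the less uphill that next step is.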